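The propanoyl member is drawn as `CCC(=O)c1cccc([C:3]#[N+:4][S-:9])c1.Br[C:6]#[CH:2]>>CCC(=O)c1cccc(-[c:3]2[n:4][s:9][c:6](Br)[cH:2]2)c1`, and the methoxymethyl member as `COCc1cccc([C:3]#[N+:4][S-:9])c1.Br[C:6]#[CH:2]>>COCc1cccc(-[c:3]2[n:4][s:9][c:6](Br)[cH:2]2)c1`. Taken from left to right as drawn, the one reaction is a 1,3-dipolar cycloaddition of a nitrile sulfide to an alkyne and so is the other.

Common to the propanoyl member and the methoxymethyl member are the alkyne and the nitrile sulfide unit. Each left-hand side has two separate molecules: a benzene ring carrying that unit, with C3 attached to the ring, N4 between C3 and S9, and formal charges on N4 and S9; and the alkyne, with bromine on C6 and hydrogen on C2. Each right-hand side is one molecule, in which a new five-membered ring is attached to the benzene ring.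

Two bonds form, the same two in both reactions: C3-C2 and S9-C6. They close the ring of C3, N4, S9, C6 and C2. The left-hand sides draw C3-N4 and C2-C6 as triple bonds; the right-hand sides draw both as bonds of the new ring, and the formal charges are absent there.

One group is changed. The propanoyl member has a propanoyl group on the benzene ring, bonded through its carbonyl carbon; the methoxymethyl member has a methoxymethyl group there, bonded through its methylene carbon. On the left-hand side this group stands meta to the ring carbon bearing C3, further off from the reacting atoms than a neighbouring position. On the right-hand side it occupies the same meta position relative to C3, now a member of the new ring.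

Lower means more negative or less positive, and a lower member is named only where the two differ by more than 1.0 kcal/mol; only the level changes; the reaction energies stay electronic and in the gas phase; the same structures, those optimised at B3LYP-D3(BJ)/def2-SVP, are used at both levels; one definition serves both members: right-hand side less left-hand side, taken between the separate, relaxed molecules of the two sides. The propanoyl member's reaction energy at M06-2X/def2-TZVP amounts to -84.6 kcal/mol, the methoxymethyl member's to -83.5 kcal/mol; the propanoyl member's reaction energy is the lower of the two, by 1.1 kcal/mol. The propanoyl member has a reaction energy of -91.6 kcal/mol at ωB97M-V/def2-TZVP, the methoxymethyl member one of -90.6 kcal/mol, 1.0 kcal/mol from each other: no lower member is named. The methoxymethyl member's reaction energy less the propanoyl member's equals the energy of an exchange on paper, in which the methoxymethyl member's reaction runs forwards and the propanoyl member's backwards. The propanoyl member's reaction energy shifts by -7.0 kcal/mol between M06-2X/def2-TZVP and ωB97M-V/def2-TZVP; the methoxymethyl member's shifts by -7.1 kcal/mol: the difference goes from +1.1 kcal/mol to +1.0 kcal/mol, a change of 0.1 kcal/mol. The count for this class covers 363 pairs built from 281 reactions: one reaction energy shifts by 7.0 kcal/mol and a pair's difference by 0.2 kcal/mol (median sizes); in eight pairs out of ten the difference changes by 0.6 kcal/mol at most; a lower member is named at M06-2X/def2-TZVP in 195 pairs; at ωB97M-V/def2-TZVP that member stays lower in 185, gives way in none, and the call is too close in 10; that count includes this pair. If the pair is a new one of this class, take the difference as it stands at M06-2X/def2-TZVP and use that value at ωB97M-V/def2-TZVP: eight pairs out of ten stay within 0.6 kcal/mol; of the 195 ranked pairs the ranking survives in 185; the 0.2 kcal/mol of a difference compares with 7.0 kcal/mol for a reaction energy on its own: at least double; the accuracy of either level is not what these counts test. Carried over unchanged, this pair's difference would be off by 0.1 kcal/mol, within the 0.6 kcal/mol allowed; at M06-2X/def2-TZVP the lower reaction energy belongs to the propanoyl member; at ωB97M-V/def2-TZVP the call is too close.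

How often such an estimate holds was counted on some computed cases of the class; for further cases it may hold less often.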